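`C[C@H:6]1[CH:4]=[C:2](C=O)[CH2:5][C:7]1=[O:9]>>C/[CH:6]=[CH:4]/[C:2](C=O)=[CH2:5].[C-:7]#[O+:9]`

`C[C@H:6]1[CH:4]=[C:2](c2cccc(F)c2)[CH2:5][C:7]1=[O:9]>>C/[CH:6]=[CH:4]/[C:2](c1cccc(F)c1)=[CH2:5].[C-:7]#[O+:9]`

As drawn, from left to right, either reaction is a cheletropic loss of carbon monoxide from a cyclic ketone to a diene.

One swap between the two structures: the group on C2 is a formyl group in the formyl member and a 3-fluorophenyl group in the 3-fluorophenyl member. The rest of the drawing is identical. Each reactant is a five-membered cyclic ketone, with ring atoms C7, C6, C4, C2 and C5 in that sequence and O9 on the carbonyl carbon C7. C6 holds a methyl group and is a stereocentre, C5 is a methylene, and C4 and C2 share the ring double bond. In the aryl group, fluorine is meta to the ring carbon bound to C2.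

Same for both members: two bonds break, C6-C7 and C5-C7, and no new bond joins atoms that start apart. C6-C4 rises to a double bond, C2-C5 rises to a double bond, C7-O9 rises to a triple bond, and C4-C2 drops to a single bond.

Where the group sits: C2 is in neither broken bond. It is bonded directly to C5, which gives up its bond to C7, and it is an end of both C4-C2 and C2-C5. That puts C2 two bonds from C7.

Products: carbon monoxide from C7 and O9, plus an open-chain diene with C6 and C4 in one double bond, C2 and C5 in the other, the methyl group on C6 and the varied group on C2.

No lower barrier is named where the two lie within 1.0 kcal/mol; the geometries come from B3LYP-D3(BJ)/def2-SVP for both kinds of energy, the harmonic frequencies from the same level; for either member a barrier is the height above the reactant at its lowest located minimum; the numbers compared are barriers at B3LYP-D3(BJ)/def2-SVP in the gas phase; 298.15 K and 1 atm, ideal gas, are the conditions of the free energies.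

In electronic energy the calculation gives 49.6 kcal/mol for the formyl member and 52.9 kcal/mol for the 3-fluorophenyl member: the formyl member has the lower barrier, by 3.3 kcal/mol.

The formyl member comes to a barrier of 46.1 kcal/mol in free energy, the 3-fluorophenyl member to one of 49.7 kcal/mol: the two lie 3.6 kcal/mol apart, and the formyl member has the lower barrier.

From electronic energy to free energy the formyl member's barrier moves by -3.5 kcal/mol and the 3-fluorophenyl member's by -3.2 kcal/mol; taken as the 3-fluorophenyl member's barrier less the formyl member's, the gap is +3.3 kcal/mol in electronic energy and +3.6 kcal/mol in free energy, a move of 0.3 kcal/mol.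

Among 320 counted pairs that 264 reactions of the class form, a barrier's move has a median size of 3.0 kcal/mol, a gap's move one of 0.3 kcal/mol, and eight of ten gaps move by no more than 0.8 kcal/mol; among the 131 pairs with a called gap in electronic energy the order is the same in free energy for 111, the other way round for none and too close to call for 20; this pair is among those counted.

When a further pair of the class is taken up, the gap in free energy is estimated as the gap in electronic energy, plus or minus 0.8 kcal/mol in eight cases of ten; a barrier by itself moves by 3.0 kcal/mol in the median, at least twice as far as a gap (0.3 kcal/mol); these numbers are on the change of the kind of energy alone, not on how true the harmonic treatment is.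

This pair's gap moves by 0.3 kcal/mol, within the allowance of 0.8 kcal/mol; the formyl member has the lower barrier in electronic energy and in free energy alike: the order holds.

How often such an estimate holds was counted on some computed cases of the class; for further cases it may hold less often.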